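The exam question is which bonds have to be made and broken across `C[C:7]1=[CH:3][CH:5]=[CH:6]C1.O=C[C:2](F)=[CH2:9]>>C[C@@:7]12C[C@@H:6]([CH:5]=[CH:3]1)[C@:2](F)(C=O)[CH2:9]2`.

The step drawn here, read from left to right, is a Diels-Alder reaction.

C7-C9 and C6-C2 are the two bonds to be made, and the drawing has no bond that breaks outright. The reactant side holds two molecules. The diene `C[C:7]1=[CH:3][CH:5]=[CH:6]C1` is a five-membered carbon ring in which the double bonds C7-C3 and C5-C6 are linked by the single bond C3-C5; a ring methylene carbon joins the ends C6 and C7, and C7 bears a methyl group. The dienophile `[CH2:9]=[C:2](F)C=O` is a three-carbon aldehyde with the double bond C9-C2: C2 bears a fluorine and the formyl group, and C9 is a methylene end. Each of C7-C3, C5-C6 and C9-C2 drops to a single bond, and C3-C5 rises to a double bond. The product side is one bicyclic molecule, `C[C@:7]12[CH:3]=[CH:5][C@H:6](C1)[C@:2](F)(C=O)[CH2:9]2`. Its new six-membered carbon ring runs through C7, C3, C5, C6, C2 and C9, and the ring methylene carbon of the diene bridges C6 and C7. C2, C6 and C7 are stereocentres of the product. At the transition state the reacting atoms form a ring of six atoms, in the exo arrangement with formyl as the reference group, and the carbonyl group on C2 is s-cis.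

The level is B3LYP-D3(BJ)/def2-SVP in the gas phase, for geometries and harmonic frequencies too; for both reaction energies the reactant side's energy is taken off the product side's: a difference between the separate, relaxed molecules of the two sides; throughout this class two molecules become one. The correction of this step is +4.7 kcal/mol: its reaction energy is -28.6 kcal/mol in electronic energy and -23.9 kcal/mol with zero-point energy. Zero-point energy is what vibrations hold even at absolute zero; where two molecules join, part of their translation and rotation turns into new vibrations, which add to the product side's zero-point energy. Over all 22,029 computed steps in which two molecules become one, whatever their class, none larger than 28 non-hydrogen atoms, the corrections centre on a median of +4.5 kcal/mol, with four in five between +3.4 kcal/mol and +5.6 kcal/mol; without a class to go by, the estimate is the electronic reaction energy plus 4.5 kcal/mol, give or take 1.1 kcal/mol. That margin comes from the classes counted, most of them cycloadditions, and holds less often outside them. Within the class, over 4,083 counted steps, the correction has its median at +5.1 kcal/mol; +3.6 kcal/mol to +5.6 kcal/mol holds four of five; this step lies inside that range. For a further step of the class: add 5.1 kcal/mol to its electronic reaction energy to obtain the one with zero-point energy; margin 1.5 kcal/mol (how far that range reaches from its median); the two margins come from how far the corrections scatter; the error of the level itself is in neither. For this step the count of molecules alone leads to -24.1 kcal/mol, the calculation to -23.9 kcal/mol: a gap of 0.2 kcal/mol, inside the count's margin of 1.1 kcal/mol. By the class's median, -28.6 kcal/mol plus 5.1 kcal/mol, the estimate for this step is -23.5 kcal/mol: a gap of 0.4 kcal/mol to the computed -23.9 kcal/mol, inside the class's margin of 1.5 kcal/mol; on this step the rule by the count of molecules is the closer of the two.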